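For the step `c1ccc([N-:5][N+:4]#[CH:1])cc1.CO/[CH:6]=[CH:3]/C>>CO[C@@H:6]1[N:5](c2ccccc2)[N:4]=[CH:1][C@H:3]1C`, which bonds change, how far have they come at the transition state, and how high is the barrier?

As drawn, N5 carries a phenyl ring and is joined through N4 to C1, which carries a single hydrogen. The alkene has a methoxy group on C6 and a methyl group on C3. Partner A is `[CH:1]#[N+:4][N-:5]c1ccccc1`, which bears C1, N4 and N5, and partner B is `C/[CH:3]=[CH:6]/OC`, which bears C3 and C6. As drawn, from left to right, this step is a 1,3-dipolar cycloaddition of a nitrile imine to an alkene.

Two bonds form, C1-C3 and N5-C6, and they close a five-membered ring of C1, N4, N5, C6 and C3. C3-C6 drops to a single bond. C1-N4 is drawn triple in partner A and double in the product.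

From these structures the forecaster reasoned that the methoxy group would push electron density onto C3. It expected the highest occupied orbital of partner B to be concentrated on C3 and the lowest unoccupied orbital of partner A to be concentrated on C1. It also expected the phenyl ring to soften the nitrogen end. The forecaster concluded that C1-C3 should be the dominant contact and should stand clearly ahead of N5-C6 at the transition state. It guessed a distance for each forming bond, with N5-C6 the longer of the two. For the barrier, the forecaster reasoned that a reactive nitrile imine carbon and a good donor should keep the electronic part down. It expected the loss of translational and rotational entropy in a bimolecular step to add to that part.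

Now the transition state, where the reacting atoms form a ring of five atoms. The path runs in one stage. The optimised structure has C1-C3 at 2.29 Å and N5-C6 at 2.56 Å at the transition state. The forecast of 2.15 Å for C1-C3 came out 0.14 Å too short, which counts as a hit. As for the nitrogen end, the forecast of 2.45 Å for N5-C6 came out 0.11 Å too short, which counts as a hit. The finished ring has a C1-C3 distance of 1.51 Å at the product end of the path and an N5-C6 distance of 1.46 Å.

How far has each bond come? Charges are IAO charges and bond orders are Wiberg bond orders in the IAO basis, at B3LYP-D3(BJ)/def2-SVP. C1-C3 has covered 26% of the way to its product bond order at the transition state, and N5-C6 has covered 15% of the way to its product bond order. Within the ring, the remaining bonds show a C1-N4 bond order of 2.11, a C3-C6 bond order of 1.57 and an N4-N5 bond order of 1.39. On average the two forming bonds stand at 21% of their change in bond order, and the transition state is early. In terms of sequence, along the path C1-C3 changes before N5-C6. Turning to the relative progress of the two forming bonds, the blind forecast that C1-C3 would be further along than N5-C6 at the transition state has the numbers leaning in its favour: they put C1-C3 ahead, though not by enough on every measure for a firm call.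

Which partner gives electrons? Partner A has taken up 0.09 e of charge at the transition state, and partner B has given up 0.09 e of charge at the transition state.

Now the energy. Unless something else is named, an energy here is a free energy (low modes after Grimme, 1 atm) at ωB97M-V/def2-TZVP on geometries from B3LYP-D3(BJ)/def2-SVP in the gas phase and a barrier is counted from the separated molecules. What does bending each partner into shape cost? The electronic distortion energy of partner B at B3LYP-D3(BJ)/def2-SVP in the gas phase, 3.8 kcal/mol, is smaller than that of partner A, 12.1 kcal/mol. The 12.1 kcal/mol of electronic energy to distort partner A, the 3.8 kcal/mol of electronic energy to distort partner B and the electronic interaction energy of -11.8 kcal/mol between them add up to the barrier of 4.1 kcal/mol in electronic energy above the separated molecules at B3LYP-D3(BJ)/def2-SVP in the gas phase.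

For the full climb, the calculation gives a barrier of 22.2 kcal/mol above the separated molecules, in free energy (low modes after Grimme, 1 atm) at ωB97M-V/def2-TZVP//B3LYP-D3(BJ)/def2-SVP in the gas phase. The blind forecast of 18.0 kcal/mol for the barrier in free energy (low modes after Grimme, 1 atm) above the separated molecules at ωB97M-V/def2-TZVP//B3LYP-D3(BJ)/def2-SVP in the gas phase came out 4.2 kcal/mol too low. The step ends with a reaction energy that comes to -51.2 kcal/mol between the separate, relaxed molecules of the two sides, in free energy (low modes after Grimme, 1 atm) at ωB97M-V/def2-TZVP//B3LYP-D3(BJ)/def2-SVP in the gas phase.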